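The first partner, `[H]/[N:3]=[NH+:5]\[CH-:7]N`, is a chain of three reacting atoms. C7 is drawn with a negative formal charge and carries an amino group and one hydrogen. Its neighbour N5 is drawn with a positive formal charge and one hydrogen. N5 is joined by a drawn double bond to the terminal N3, which also holds one hydrogen. The second partner is methane, `[CH4:1]`, with C1 bound to H1 and to three further hydrogens that take no part.

The product `N[CH:7]([NH:5][NH2:3])[CH3:1]` shows what has to happen. C1 is attached to C7, so C7-C1 forms. The former H1 sits on N3, so N3-H1 forms. C1-H1 breaks. N5-N3 drops to a single bond. The methyl group and H1 end up at the two ends of the chain, and the reacting atoms C7, N5, N3, H1 and C1 make a ring of five atoms at the transition state.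

Several things are open. Where do the atoms stand at the start of the stretch in which the bonds change, and what is the energy there? Where on that stretch does the transition state lie, and how high is it? Does H1 leave C1 as it arrives at N3, or are these two separate events? And is there a resting place on the way?

Two conventions are needed to follow the path. For every energy below, energies are given in electronic energy at B3LYP-D3(BJ)/def2-SVP in the gas phase, unless something else is named, and a barrier is counted from the complex of the two partners. For the bonds, by bond order is meant the Wiberg bond order in the IAO basis.

Look at the reactant end, at the two contacts that are to become bonds and at the bond of methane that is to be given up. In the calculation, at 1% of the stretch of the path in which the bonds change the electronic energy at B3LYP-D3(BJ)/def2-SVP in the gas phase is 12.6 kcal/mol above the complex of the two partners, with C7-C1 at 2.74 Å (bond order 0.03), N3-H1 at 1.89 Å (0.07), C1-H1 at 1.10 Å (0.90).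

The next thing to ask is whether the path pauses anywhere between this point and the product. According to the computed profile, the path runs in one stage.

Then the position of the top. On the computed path, the transition state lies at 35% of the stretch of the path in which the bonds change.

What do the three bonds look like at that place? There, at 35% of the stretch of the path in which the bonds change the electronic energy at B3LYP-D3(BJ)/def2-SVP in the gas phase is 34.6 kcal/mol above the complex of the two partners, with C7-C1 at 2.51 Å (bond order 0.27), N3-H1 at 1.26 Å (0.51), C1-H1 at 1.47 Å (0.44).

This is also the height of the climb. The calculation gives a 34.6 kcal/mol barrier in electronic energy above the complex of the two partners at B3LYP-D3(BJ)/def2-SVP in the gas phase. A second level on the same geometries yields a 35.3 kcal/mol barrier in electronic energy above the complex of the two partners at ωB97M-V/def2-TZVP//B3LYP-D3(BJ)/def2-SVP in the gas phase.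

Now the question of H1, which has one bond to give up and one to take on. For this pair, along the path N3-H1 and C1-H1 change together.

How does the carbon-carbon bond compare with the transfer of H1 at the top? By the computed bond orders, at the transition state, N3-H1 is further along than C7-C1, and at the transition state, C1-H1 is further along than C7-C1.

What remains is the product end, where the thing to watch is the distance between C7 and C1 and the position of H1 relative to its old and its new partner. Near the close of the stretch, at 97% of the stretch of the path in which the bonds change the electronic energy at B3LYP-D3(BJ)/def2-SVP in the gas phase is 1.6 kcal/mol below the complex of the two partners, with C7-C1 at 1.86 Å (bond order 0.86), N3-H1 at 1.02 Å (0.90), C1-H1 at 2.18 Å (0.02).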